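The question: which bonds change in the step `C/[CH:9]=[C:1](/N)[NH:8][C:2](=O)O>>[H]/[N:8]=[C:1](\N)[C@@H:9](C)[C:2](=O)O`, and how high is its barrier? In the reactant, C1 carries an amino group and N8 and is double-bonded to C9, which carries a methyl group and one hydrogen. N8 carries one hydrogen and the carboxyl carbon C2, and C2 bears a carbonyl oxygen and a hydroxyl group. The reactant is a carbamic acid whose nitrogen N8 stands on the alkene carbon C1. What changes in this step is this: a carbon-carbon bond forms, a carbon-nitrogen bond breaks, a carbon-nitrogen single bond becomes a double bond and a carbon-carbon double bond becomes a single bond; the class of this step holds steps that start from one molecule, taken from two public data sets and computed anew, that share one pattern of such changes with it. Membership goes by the changing bonds and by which of them share an atom, not by what else the molecule bears; the largest member has 10 non-hydrogen atoms. In this step the carbon-carbon bond that forms is C2-C9, and the carbon-nitrogen bond that breaks is N8-C2. N8-C1 rises to a double bond, and C1-C9 drops to a single bond. At the saddle point the reacting atoms C1, N8, C2 and C9 form a ring of four atoms. The product is an amidine that bears a carboxyl group on C9: C9 now carries C2, C1, the methyl group and one hydrogen and is a stereocentre, and N8 is an imine nitrogen with one hydrogen. In this class one molecule passes through the saddle point; level, geometries and harmonic frequencies: B3LYP-D3(BJ)/def2-SVP, gas phase; both barriers count from the minimum at the reactant end of the path. At absolute zero the vibrations still hold energy, the zero-point energy; its change up to the saddle point corrects the electronic barrier. This step's barrier goes from 55.8 kcal/mol in electronic energy to 53.4 kcal/mol with zero-point energy: by -2.4 kcal/mol. In the 194 steps counted for this class the median correction is -2.3 kcal/mol, four in five from -3.1 kcal/mol to -1.6 kcal/mol; this step's correction lies inside that range. With 2.3 kcal/mol taken off, the electronic barrier met the barrier with zero-point energy within 0.8 kcal/mol in at least four of five counted steps; the same serves for a further step of the class. Here: 55.8 kcal/mol less 2.3 kcal/mol leaves 53.5 kcal/mol, against 53.4 kcal/mol computed: 0.1 kcal/mol apart, inside the margin.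

How often such an estimate holds was counted on some computed cases of the class; for further cases it may hold less often.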